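The starting structures are the same for both paths, `Br[C:3]#[N+:6][O-:1]` and `C[C:7](c1cccc(Cl)c1)=[CH2:5]`; what differs is which alkene carbon meets which end of the other molecule. The bromine compound is a chain: bromine sits on C3, C3 is triple-bonded to N6, and N6 is bonded to O1, with a formal positive charge on N6 and a formal negative charge on O1. That leaves C3 and O1 as the two ends open to new bonds, and N6 takes up no new bond on either path. The alkene has its double bond between C7 and C5. C7 bears a methyl group and a chlorophenyl ring, and C5 is a methylene end. Two pairings of these four atoms exist.

The substituted carbon at carbon path is drawn as `Br[C:3]#[N+:6][O-:1].C[C:7](c1cccc(Cl)c1)=[CH2:5]>>C[C@:7]1(c2cccc(Cl)c2)[C:3](Br)=[N:6][O:1][CH2:5]1`. C3-C7 forms and O1-C5 forms. The substituted carbon at oxygen path is drawn as `Br[C:3]#[N+:6][O-:1].C[C:7](c1cccc(Cl)c1)=[CH2:5]>>C[C@@:7]1(c2cccc(Cl)c2)[O:1][N:6]=[C:3](Br)[CH2:5]1`. C3-C5 forms and O1-C7 forms. Each product holds a five-membered ring. Read round from C7, the ring of the substituted carbon at carbon path runs C7, C3, N6, O1, C5, and that of the substituted carbon at oxygen path runs C7, O1, N6, C3, C5. The substituted carbon thus has a carbon neighbour in the ring on one path and an oxygen neighbour on the other. The alkene bond drops to a single bond on both paths, and C3-N6 is drawn as a double bond in place of a triple bond. The bromine stays on C3, and the methyl group and the chlorophenyl ring stay on C7.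

Throughout, by bond order is meant the Wiberg bond order in the IAO basis, at B3LYP-D3(BJ)/def2-SVP. Several questions stand open. How long are the two forming bonds of each path at the transition state? How far have they come there, and do they keep pace with each other? How high is each barrier, and which pairing has the lower one? What sets the two saddle points apart?

On both paths the reacting atoms form a ring of five atoms at the transition state. Take the pairing of C3 with C7 and of O1 with C5. The optimised structure has 2.28 Å for C3-C7 and 2.29 Å for O1-C5 at the transition state of the substituted carbon at carbon path. On average the two forming bonds stand at 26% of their change in bond order, and the saddle point shows a synchronicity of 0.99 at the transition state of the substituted carbon at carbon path.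

Now take the pairing of C3 with C5 and of O1 with C7. Here the optimised structure has 2.25 Å for C3-C5 and 2.57 Å for O1-C7 at the transition state of the substituted carbon at oxygen path. On average the two forming bonds stand at 20% of their change in bond order, and the saddle point shows a synchronicity of 0.73 at the transition state of the substituted carbon at oxygen path.

With both structures in hand, the energies come next. The setting, unless another is named: electronic energy, ωB97M-V/def2-TZVP//B3LYP-D3(BJ)/def2-SVP, the gas phase, with a barrier measured from the separated molecules. Set against the common zero, going from the substituted carbon at carbon path to the substituted carbon at oxygen path lowers the barrier in electronic energy above the separated molecules at ωB97M-V/def2-TZVP//B3LYP-D3(BJ)/def2-SVP in the gas phase by 1.8 kcal/mol, from 10.6 kcal/mol to 8.8 kcal/mol. The substituted carbon at oxygen path is favoured over the substituted carbon at carbon path, of the paths computed.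

The two products are different molecules, and each has its own reaction energy. Comparing them, the reaction energy in electronic energy between the separate, relaxed molecules of the two sides at ωB97M-V/def2-TZVP//B3LYP-D3(BJ)/def2-SVP in the gas phase on the substituted carbon at oxygen path, -59.2 kcal/mol, is lower than that on the substituted carbon at carbon path, -55.0 kcal/mol.

What, then, distinguishes the two transition states? On the progress of the forming bonds, the mean share of their change in bond order that the two forming bonds have made at the transition state of the substituted carbon at oxygen path, 20%, is smaller than that at the transition state of the substituted carbon at carbon path, 26%. The balance between the two bonds within each structure is a separate question: the synchronicity at the transition state of the substituted carbon at oxygen path, 0.73, is smaller than that at the transition state of the substituted carbon at carbon path, 0.99. As for the place of these structures along the reaction, the transition state is early in both paths.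

How do the two barriers compare with the method used for the geometries? The barrier in electronic energy above the separated molecules at B3LYP-D3(BJ)/def2-SVP in the gas phase on the substituted carbon at oxygen path, 3.3 kcal/mol, is lower than that on the substituted carbon at carbon path, 5.7 kcal/mol.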